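`CNC(=O)[CH2:2][CH2:6][O:7][C:3](SC)=[S:4]>>CNC(=O)[CH:2]=[CH2:6].CS[C:3](=[O:7])[SH:4]`

`CS[C:3](=[S:4])[O:7][CH2:6][CH2:2]c1ncco1>>CS[C:3]([SH:4])=[O:7].c1coc([CH:2]=[CH2:6])n1`

Read from left to right, both reactions drawn here are of one class: each is a Chugaev elimination.

The single change between the two structures is the group on C2: the methylcarbamoyl member carries a methylcarbamoyl group there, bound through its carbonyl carbon, and the oxazol-2-yl member carries a five-membered oxazole ring, bound through the ring carbon between its oxygen and its nitrogen. Each reactant is a xanthate ester. C2 bears H2 and is bonded to the methylene carbon C6; C6 is bonded to O7, O7 to the thiocarbonyl carbon C3, and C3 bears S4 as a double bond and a methylthio group. In both members H2-S4 forms, H2-C2 breaks and C6-O7 breaks, and the reacting atoms form a ring of six atoms at the transition state. C2-C6 rises to a double bond, O7-C3 rises to a double bond and C3-S4 drops to a single bond. The varied group stands directly on C2, an atom that loses its bond to H2. The products are an alkene, with the varied group on C2 and C6 as its methylene end, and one thiol carbonate common to both members, in which C3 bears O7 as a carbonyl oxygen, the methylthio group and S4 with the former H2 on it.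

A gap is called only where it is larger than 1.0 kcal/mol; both members' barriers are counted from the reactant at its lowest located minimum; both media use one set of geometries, optimised in the gas phase; electronic energy and the level B3LYP-D3(BJ)/def2-SVP apply to every barrier here. The methylcarbamoyl member's barrier stands at 38.2 kcal/mol and the oxazol-2-yl member's at 39.5 kcal/mol in the gas phase: the methylcarbamoyl member has the lower barrier, by 1.3 kcal/mol. For the methylcarbamoyl member the barrier in a conductor-like polarizable continuum model of toluene is 37.1 kcal/mol, for the oxazol-2-yl member it is 39.1 kcal/mol; between the two lies a gap of 2.0 kcal/mol, the methylcarbamoyl member being the lower. Set against the gas phase, the conductor-like model of toluene moves the methylcarbamoyl member's barrier by -1.1 kcal/mol and the oxazol-2-yl member's by -0.4 kcal/mol; the gap, the oxazol-2-yl member's barrier less the methylcarbamoyl member's, goes from +1.3 kcal/mol to +2.0 kcal/mol: a move of 0.7 kcal/mol. Over 75 counted pairs, made of 92 reactions of this class, a gap moves by 0.3 kcal/mol in the median where a barrier moves by 0.8 kcal/mol (sizes alone), and by 0.6 kcal/mol or less in eight pairs of ten; among the 56 pairs with a called gap in the gas phase the order is the same in the conductor-like model of toluene for 51, the other way round for none and too close to call for 5; this pair is one of those counted. Where a further pair of the class comes in, the gap in the conductor-like model of toluene is usually found within 0.6 kcal/mol of the gap in the gas phase; the barriers themselves move at least twice as far: 0.8 kcal/mol in the median against 0.3 kcal/mol; these numbers leave aside how near the continuum model comes to the truth. For this pair the gap's move is 0.7 kcal/mol: beyond the 0.6 kcal/mol that covers eight cases of ten; the order of the two holds, with the methylcarbamoyl member the lower in the gas phase as in the conductor-like model of toluene.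

How often such an estimate holds was counted on some computed cases of the class; for further cases it may hold less often.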